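`C[S@@:7](=[O:3])[CH2:4][CH2:5]c1ccccc1F`

A methyl group and the oxygen O3 sit on the sulfur S7, and S7 is also joined to the methylene carbon C4, as drawn in `C[S@@:7](=[O:3])[CH2:4][CH2:5]c1ccccc1F>>C[S:7][OH:3].Fc1ccccc1[CH:5]=[CH2:4]`. As drawn, from left to right, this step is a sulfoxide syn elimination.

What stands on the two carbons of the chain? C4 carries two hydrogens and is bonded to S7 on one side and to C5 on the other. C5 also carries two hydrogens, one of them H5, and it is bonded directly to a benzene ring. That ring has six carbons, and a fluorine sits on the ring carbon next to the point of attachment. No bond of the ring or of its fluorine changes in this step.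

What does the sulfur carry? S7 is a stereocentre as drawn, and its three substituents are the methyl group, O3 and C4. The methyl group stays on S7 throughout.

Which atoms take part, and which bonds change? Five atoms take part: S7, O3, C4, C5 and H5. Two bonds break, H5-C5 and C4-S7. One bond forms, H5-O3, and the hydrogen H5 passes from carbon to oxygen.

What comes out? The single reactant gives two molecules. `C[S:7][OH:3]` is a sulfenic acid, with S7 bearing its methyl group and a single bond to O3. In `[CH2:4]=[CH:5]c1ccccc1F`, C5-C4 rises to a double bond: C5 now bears one hydrogen and the ring, and C4 bears two hydrogens.

On geometries from B3LYP-D3(BJ)/def2-SVP throughout: electronic energies in the gas phase, with barriers from the reactant at its lowest located minimum. The barrier of this step: 33.3 kcal/mol at M06-2X/def2-TZVP; 35.1 kcal/mol at ωB97M-V/def2-TZVP; the move, +1.8 kcal/mol. Of its class 35 steps are computed alike: for them that move has a median of +1.6 kcal/mol, and eight of ten lie between +1.1 kcal/mol and +1.9 kcal/mol: this step lies inside that span. In eight of ten or more of these steps the class's median, added to the barrier at M06-2X/def2-TZVP, gave the barrier at ωB97M-V/def2-TZVP to within 0.5 kcal/mol: on a next step of the class computed alike allow for that much. This step's own sum, 34.9 kcal/mol, misses its barrier at ωB97M-V/def2-TZVP by 0.2 kcal/mol: within the allowance; with nothing added the two barriers lie 1.8 kcal/mol apart; this step is itself among the 35 steps counted.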